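Let me read the structures. The 3-fluorophenyl member is `Fc1cccc([C:5]2=[CH:2][CH:3]=[CH:7][C@@H:4]2[SiH3:8])c1`. The fluoro member is `F[C:5]1=[CH:2][CH:3]=[CH:7][C@H:4]1[SiH3:8]`. Each is a cyclopentadiene ring of five carbons with a silyl group on C4. C4 also carries a hydrogen. Next to it stands C5, and C5 carries the group that varies: an aryl ring in one member, a fluorine in the other. The one change sits on an atom that gains a bond, right beside the atom that loses one.

Now the step itself. For the 3-fluorophenyl member I write `Fc1cccc([C:5]2=[CH:2][CH:3]=[CH:7][C@@H:4]2[SiH3:8])c1>>Fc1cccc([C@@:5]2([SiH3:8])[CH:2]=[CH:3][CH:7]=[CH:4]2)c1`. For the fluoro member I write `F[C:5]1=[CH:2][CH:3]=[CH:7][C@H:4]1[SiH3:8]>>F[C@:5]1([SiH3:8])[CH:2]=[CH:3][CH:7]=[CH:4]1`. I follow the silyl group around the ring. Si8-C5 forms. Si8-C4 breaks. C4-C7 rises to a double bond. C2-C3 rises to a double bond. C5-C2 drops to a single bond. C3-C7 drops to a single bond. C5 goes from three neighbours to four.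

Now the forecast for this pair. The forecaster reasoned that the aryl ring would extend the conjugation of the diene in the reactant. It reasoned that C5 would lose this conjugation on turning tetrahedral. The forecaster expected the transition state to pay part of that price already. The forecaster argued, mistakenly, that fluorine would have no conjugation to lose, when in fact a fluorine lone pair conjugates with the diene in the reactant. It thought that the inductive pull of fluorine should stabilise the bridged transition state. The forecaster concluded that the fluoro member would have the lower barrier, by a clear margin.

What follows is electronic energy at ωB97M-V/def2-TZVP on geometries from B3LYP-D3(BJ)/def2-SVP in the gas phase wherever nothing else is named, with each barrier counted from the reactant at its lowest located minimum. Direction: the blind forecast that the fluoro member would have the lower barrier does not hold: the barrier in electronic energy above the reactant at its lowest located minimum at ωB97M-V/def2-TZVP//B3LYP-D3(BJ)/def2-SVP in the gas phase for the fluoro member, 18.2 kcal/mol, is higher than that for the 3-fluorophenyl member, 14.5 kcal/mol. The blind forecast of 3.0 kcal/mol for the gap by which the fluoro member would lie below the other, both barriers taken in electronic energy above the reactant at its lowest located minimum at ωB97M-V/def2-TZVP//B3LYP-D3(BJ)/def2-SVP in the gas phase, came out 6.7 kcal/mol too large. In the calculation, the barrier in electronic energy above the reactant at its lowest located minimum at ωB97M-V/def2-TZVP//B3LYP-D3(BJ)/def2-SVP in the gas phase of the 3-fluorophenyl member lies 3.7 kcal/mol below that of the fluoro member.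

I turn to the two transition states. The group stands on C5. The next bond to ask about is Si8-C5. How far has it come in each member? Then Si8-C4: how far has it gone? And what charge sits on Si8 and on C4? The charges are IAO charges and the bond orders are of Wiberg's kind, in the IAO basis, at B3LYP-D3(BJ)/def2-SVP. The two members are about the same in the share of its change in bond order that Si8-C5 has made, the share of its change in bond order that Si8-C4 has made, the charge on Si8 and the charge on C4, all at the transition state.

Where on the path do the two saddle points sit? The transition state is central in both members.

Now the atom that holds the group, C5. The charge on C5 at the transition state of the 3-fluorophenyl member, -0.10 e, is more negative than that at the transition state of the fluoro member, 0.18 e.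

Where does each step end? The reaction energy in electronic energy between the separate, relaxed molecules of the two sides at ωB97M-V/def2-TZVP//B3LYP-D3(BJ)/def2-SVP in the gas phase for the fluoro member, 8.4 kcal/mol, is higher than that for the 3-fluorophenyl member, 5.3 kcal/mol.

One pair of barriers remains. The barrier in electronic energy above the reactant at its lowest located minimum at B3LYP-D3(BJ)/def2-SVP in the gas phase for the 3-fluorophenyl member, 17.1 kcal/mol, is lower than that for the fluoro member, 19.8 kcal/mol.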